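`N[c:7]1[c:2](O)[c:1](=O)[c:9]1=O`

I begin with the ring of atoms in which the bonds change. It runs C1, C2, C7, C9 and back to C1. In the reactant `N[c:7]1[c:2](O)[c:1](=O)[c:9]1=O` these four carbons are the ring as drawn. C7 carries the amino group. C2 carries the hydroxyl group. C1 and C9 each carry a carbonyl oxygen, and they are joined to each other.

Now the product, `N[C:7]([C:2](O)=[C:1]=O)=[C:9]=O`. It is an open chain. C1 and C9 are no longer linked. So C1-C9 breaks. That is the only bond that breaks, and no bond forms. What happens around it? C1-C2 rises to a double bond. C9-C7 rises to a double bond. C2-C7 drops to a single bond. Each end of the chain is then a carbon doubly bonded to oxygen and to its neighbouring carbon. The amino and hydroxyl groups stay where they were, on C7 and C2.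

At the saddle point the reacting atoms form a ring of four atoms. I take that as given and move on.

Now I need energies, and I need to fix the convention. Here the level is B3LYP-D3(BJ)/def2-SVP in the gas phase and the energies are given in electronic energy, unless something else is named; a barrier is counted from the minimum at the reactant end of the path. The saddle point and the minima on both sides were optimised there, and the other levels are single points on those structures.

What is open? How high is the barrier to opening C1-C9? What does each of the other levels make of it? What does the product cost against the reactant? By how much does each level differ from the one that found the geometries?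

Barriers come next. I commit to one statement for all four levels: with the saddle point and the minima on both sides kept as optimised at B3LYP-D3(BJ)/def2-SVP, the barrier in electronic energy above the minimum at the reactant end of the path in the gas phase comes to 38.6 kcal/mol at B3LYP-D3(BJ)/def2-SVP, 39.0 kcal/mol at B3LYP/def2-SVP, 41.3 kcal/mol at M06-2X/def2-TZVP and 41.7 kcal/mol at ωB97M-V/def2-TZVP.

Reaction energies get their own look. The geometry's own level yields a 33.3 kcal/mol reaction energy in electronic energy between the minima at the two ends of the path at B3LYP-D3(BJ)/def2-SVP in the gas phase. With the dispersion term left out I get a 33.3 kcal/mol reaction energy in electronic energy between the minima at the two ends of the path at B3LYP/def2-SVP//B3LYP-D3(BJ)/def2-SVP in the gas phase. Next in line is a 30.9 kcal/mol reaction energy in electronic energy between the minima at the two ends of the path at M06-2X/def2-TZVP//B3LYP-D3(BJ)/def2-SVP in the gas phase. The fourth entry is a 32.2 kcal/mol reaction energy in electronic energy between the minima at the two ends of the path at ωB97M-V/def2-TZVP//B3LYP-D3(BJ)/def2-SVP in the gas phase.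

Now the shifts, same order of levels. On the dispersion term: at B3LYP-D3(BJ)/def2-SVP, in electronic energy, the D3(BJ) dispersion term moves the barrier, counted from the minimum at the reactant end of the path, by 0.4 kcal/mol, which counts as about the same. Then the next level: set against B3LYP-D3(BJ)/def2-SVP, M06-2X/def2-TZVP//B3LYP-D3(BJ)/def2-SVP raises the barrier, counted from the minimum at the reactant end of the path, by 2.7 kcal/mol, both in electronic energy in the gas phase. And the remaining one: set against B3LYP-D3(BJ)/def2-SVP, ωB97M-V/def2-TZVP//B3LYP-D3(BJ)/def2-SVP raises the barrier, counted from the minimum at the reactant end of the path, by 3.0 kcal/mol, both in electronic energy in the gas phase.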